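The bonds that have to change in `N#Cc1ccc(-c2ccc(-[c:8]3[n:1][s:3][c:6](=O)[o:7]3)cc2)cc1>>N#Cc1ccc(-c2ccc([C:8]#[N+:1][S-:3])cc2)cc1.O=[C:6]=[O:7]` are four: C8-O7 and S3-C6 break, while C8-N1 and C6-O7 stay in place and gain bond order. As drawn, from left to right, this step is a loss of carbon dioxide from a 1,3,4-oxathiazol-2-one to a nitrile sulfide.

The reactant, `N#Cc1ccc(-c2ccc(-[c:8]3[n:1][s:3][c:6](=O)[o:7]3)cc2)cc1`, is a biaryl: two benzene rings joined by a single carbon-carbon bond. One ring bears a cyano group para to that link. The other bears, also para to the link, a five-membered heterocycle attached through C8. Going round the heterocycle, the atoms run C8, N1, S3, C6, O7 and back to C8. C8 carries the aryl substituent and is bonded to N1 and O7. N1 is bonded only to C8 and S3, and S3 only to N1 and C6. C6 is a carbonyl carbon with an exocyclic oxygen atom, which bears no label, and its ring neighbours are S3 and O7. O7 links C6 to C8. The bonds C8-O7 and S3-C6 share no atom, and breaking both divides the ring into a fragment of C8, N1 and S3 and a fragment of C6, O7 and the exocyclic oxygen. The fragment with C8 stays on the biaryl as `N#Cc1ccc(-c2ccc([C:8]#[N+:1][S-:3])cc2)cc1`: C8 now bears the aryl group and a triple bond to N1, N1 carries a formal positive charge, and S3, bonded to N1 alone, carries a formal negative charge. The other fragment leaves as `O=[C:6]=[O:7]`, in which C6-O7 rises to a double bond.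

On geometries from B3LYP-D3(BJ)/def2-SVP throughout: electronic energies in the gas phase, with barriers from the reactant at its lowest located minimum. This step's barrier reads 34.2 kcal/mol at B3LYP-D3(BJ)/def2-SVP and 33.6 kcal/mol at B3LYP-D3(BJ)/def2-TZVP, a move by -0.6 kcal/mol. Its class, 97 steps computed alike, has a median of -0.6 kcal/mol for that change, with eight of ten from -0.8 kcal/mol to -0.3 kcal/mol: this step lies inside that span. Add the class's median to a barrier at B3LYP-D3(BJ)/def2-SVP: in eight of ten or more of these steps the sum lay within 0.3 kcal/mol of the barrier at B3LYP-D3(BJ)/def2-TZVP; on a next step of the class allow for as much. For this step too the sum came within the allowance: 33.6 kcal/mol, 0.0 kcal/mol from its barrier at B3LYP-D3(BJ)/def2-TZVP. B3LYP-D3(BJ)/def2-TZVP puts this step's barrier too low: on the same geometries ωB97M-V/def2-TZVP gives 42.1 kcal/mol.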